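What happens to the atoms in this step, and where does its barrier stand among the steps of its class?

Start with the groups on and next to the reacting atoms, all of which can be read off the drawing: `C/[C:6](O)=[N:4]\[C:7](O)=[N:3]\N>>C[C:6]1(O)[N:3](N)[C:7](O)=[N:4]1`. By its class are meant the steps of two public data sets, computed anew, that share its pattern of bonds formed, broken and changed in order between the same elements.

The reactant is a neutral open chain with no formal charges. Both carbons in the reacting part of the chain carry a hydroxyl group. C6 also carries a methyl group and is doubly bonded to N4. N4 has no substituent and no hydrogen as drawn: its two neighbours are C6 and C7. C7 is singly bonded to N4 and doubly bonded to N3. N3 has C7 on one side and an amino group on the other, and that amino group ends the chain.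

Read along the chain, the reacting atoms run C6, N4, C7, N3, joined by a double bond, a single bond and a double bond. C6 and N3 stand at the two ends of this unit, and in the reactant they share no bond. The methyl, hydroxyl and amino groups stay as they are, and no hydrogen changes its place. One bond forms and none breaks: the new bond is C6-N3. In the same step, C6-N4 drops to a single bond, C7-N3 drops to a single bond, and C7-N4 rises to a double bond.

New in the product is a four-membered ring of two carbons and two nitrogens, in which C6 bears its methyl and hydroxyl groups on a saturated ring carbon and N3 bears the amino group.

Barriers from the minimum at the reactant end of the path, in electronic energy, in the gas phase, on geometries optimised at B3LYP-D3(BJ)/def2-SVP. 31.3 kcal/mol at M06-2X/def2-TZVP, 29.3 kcal/mol at ωB97M-V/def2-TZVP: this step's barrier moves by -2.0 kcal/mol between the two. That move has a median of -1.9 kcal/mol in its class (33 steps computed alike) and runs from -2.3 kcal/mol to -1.4 kcal/mol in eight of ten: this step lies inside that span. Add the class's median to a barrier at M06-2X/def2-TZVP: in eight of ten or more of these steps the sum lay within 0.5 kcal/mol of the barrier at ωB97M-V/def2-TZVP; on a next step of the class allow for as much. For this step the sum is 29.4 kcal/mol and the barrier at ωB97M-V/def2-TZVP 29.3 kcal/mol: 0.1 kcal/mol apart, within the allowance; with nothing added the two barriers lie 2.0 kcal/mol apart; this step is one of the 33 steps counted.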